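The reactant is a carbon that carries three hydroxyl groups and a tert-butyl group; the products are carbonic acid and isobutane.

`C[C:6](C)(C)[C:5](O)(O)[OH:4]>>O[C:5](O)=[O:4].C[CH:6](C)C`

As drawn, C6-H4 forms, while H4-O4 and C6-C5 break, and the reacting atoms close a ring of four atoms at the transition state. In the calculation, where the path ends, the product molecules lie side by side in one complex.

Atom by atom, the IAO charge, at B3LYP-D3(BJ)/def2-SVP, in e at the reactant end of the path, then at the transition state, then at the product end: H4 0.35, 0.34, 0.13; O4 -0.55, -0.63, -0.50; C5 0.57, 0.65, 0.67; C6 0.03, -0.14, -0.07. C6 is the quaternary carbon of the tert-butyl group, joined to three methyl groups and to the carbon that bears the hydroxyl groups; among the named atoms C6 has become more negative by 0.17 e on the way to the transition state, more than any other.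

Once more in the order reactant end of the path, transition state, product end, the bonds that change have these Wiberg orders (IAO basis, at B3LYP-D3(BJ)/def2-SVP): C6-H4 0.00, 0.26, 0.93; H4-O4 0.85, 0.35, 0.01; C6-C5 0.91, 0.36, 0.00; C5-O4 0.94, 1.13, 1.72. C6-C5 links the tert-butyl group to the trihydroxy carbon, and C6-H4 joins the hydroxyl hydrogen to the quaternary carbon; of the bonds that form or break, C6-C5, which breaks, has come furthest at the transition state, 61% of its change in bond order, and C6-H4, which forms, least, 28%. A synchronicity of 1 would mean that the bonds that form or break (C6-H4, H4-O4 and C6-C5) have all gone through the same share of their change in bond order at the transition state; it is 0.78, and the bonds that only change their order are not counted in it. In the mode that belongs to the single imaginary frequency of 2115i cm-1 at the transition state, C6-H4 has the largest share of the stretching of the three forming and breaking bonds: 58%. Reactant end of the path, transition state, product end: in that order, the sum of the Wiberg orders of the changing bonds that end at one atom: C6 (C6-H4 and C6-C5): 0.91, 0.62, 0.93, the transition state's the lowest of the three. For the passage of the hydroxyl hydrogen H4 to the tert-butyl carbon C6 through the ring of four atoms, the calculation gives a barrier in electronic energy above the minimum at the reactant end of the path at ωB97M-V/def2-TZVP//B3LYP-D3(BJ)/def2-SVP in the gas phase that comes to 77.9 kcal/mol.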